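Start with the ring of `CO[c:7]1[cH:9][cH:5]o[cH:6]1` as drawn. The methoxy group sits on C7. C7 is bonded to C6 on one side and to C9 on the other. C6 carries the ring oxygen, and C5, the carbon beyond C9, carries it too. Each of C5, C6 and C9 has one hydrogen. The partner is formaldehyde, `[CH2:2]=[O:4]`, and its two reacting atoms are the carbon C2 and the oxygen O4.

The ends of the ring that take up this partner are C5 and C6, and the partner can be joined to them in two ways. On path 1, C5-C2 forms and C6-O4 forms, as in `CO[c:7]1[cH:9][cH:5]o[cH:6]1.[CH2:2]=[O:4]>>CO[C:7]1=[CH:9][C@@H:5]2O[C@H:6]1[O:4][CH2:2]2`. On path 2, C6-C2 forms and C5-O4 forms, as in `CO[c:7]1[cH:9][cH:5]o[cH:6]1.[CH2:2]=[O:4]>>CO[C:7]1=[CH:9][C@H:5]2O[C@@H:6]1[CH2:2][O:4]2`. Each path forms two new bonds. On both, C7-C9 rises to a double bond and C2-O4 drops to a single bond. The two products, `CO[C:7]1=[CH:9][C@H:5]2[CH2:2][O:4][C@@H:6]1O2` and `CO[C:7]1=[CH:9][C@@H:5]2[O:4][CH2:2][C@H:6]1O2`, differ in which end of the ring holds C2 and which holds O4.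

What would one expect from the structures alone? The forecaster reasoned that the methoxy oxygen would push electron density through C7 onto C6. It reasoned that C6 would then be the most nucleophilic site of the ring. The forecaster thought that the electrophilic carbon C2 should bond to C6, the pairing of path 2. Path 1 would send C2 to the remote end C5 and O4 to C6, and the forecaster judged that a mismatch of donor with donor. It reasoned that the methoxy oxygen would directly steady the positive charge building up in the ring on path 2. The forecaster expected that path 2 would have the lower barrier, and it guessed a figure for the gap.

Barriers are counted from the separated molecules; unless something else is named they are given in electronic energy, in the gas phase, at ωB97M-V/def2-TZVP//B3LYP-D3(BJ)/def2-SVP. The blind forecast that path 2 would have the lower barrier holds: the barrier in electronic energy above the separated molecules at ωB97M-V/def2-TZVP//B3LYP-D3(BJ)/def2-SVP in the gas phase on path 2, 16.2 kcal/mol, is lower than that on path 1, 21.4 kcal/mol. On the size of the separation, the blind forecast of 3.5 kcal/mol for the gap by which path 2 would lie below the other, both barriers taken in electronic energy above the separated molecules at ωB97M-V/def2-TZVP//B3LYP-D3(BJ)/def2-SVP in the gas phase, came out 1.7 kcal/mol too small, which counts as a hit.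

Next come the transition states, where the new bonds can be followed one at a time. Bond orders are Wiberg bond orders in the IAO basis, at B3LYP-D3(BJ)/def2-SVP. Take path 1 to begin with. Here C5-C2 has made 63% of its change in bond order at the transition state of path 1, and C6-O4 has made 38% of its change in bond order. Path 2 pairs the atoms the other way round. On that path C6-C2 has made 64% of its change in bond order at the transition state of path 2, while C5-O4 has made 34% of its change in bond order.

With both transition states described, the two barriers can be set against each other. The barrier in electronic energy above the separated molecules at ωB97M-V/def2-TZVP//B3LYP-D3(BJ)/def2-SVP in the gas phase of path 2 lies 5.2 kcal/mol below that of path 1. In the calculation, path 2 is favoured over path 1, of the paths computed.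

What sets the two transition states apart? Take the pair of new bonds on each path: at the transition state of path 1, C5-C2 is further along than C6-O4, and C6-C2 is further along than C5-O4 at the transition state of path 2. The next question is where each transition state stands along its path, and here the transition state is central in both paths. For the overall progress of the new bonds, the mean share of their change in bond order that the two forming bonds have made at the transition state of path 1, 50%, and that at the transition state of path 2, 49%, are about the same. How evenly the two bonds move is given by one figure for each path: the synchronicity at the transition state of path 2, 0.70, is smaller than that at the transition state of path 1, 0.76. Turning to the two products, the reaction energy in electronic energy between the separate, relaxed molecules of the two sides at ωB97M-V/def2-TZVP//B3LYP-D3(BJ)/def2-SVP in the gas phase on path 1, -8.1 kcal/mol, and that on path 2, -8.5 kcal/mol, are about the same. A last pair of barriers remains: the barrier in electronic energy above the separated molecules at B3LYP-D3(BJ)/def2-SVP in the gas phase on path 1, 19.4 kcal/mol, is higher than that on path 2, 14.6 kcal/mol.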